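Question: for the cycloaddition of `Br[c:7]1[cH:2][cH:1]o[cH:9]1` with `[CH2:3]=[C:5](C)S(C)(=O)=O`, describe the step from its structures and state how high its barrier is at each level of theory applied to it.

Answer. At the saddle point the reacting atoms form a ring of six: C1, C2, C7 and C9 from the bromofuran, C5 and C3 from the vinyl sulfone. The labelled reaction is `Br[c:7]1[cH:2][cH:1]o[cH:9]1.CS(=O)(=O)[C:5](C)=[CH2:3]>>CS(=O)(=O)[C@:5]1(C)[C@@H:9]2O[C@@H:1]([CH:2]=[C:7]2Br)[CH2:3]1`. In `Br[c:7]1[cH:2][cH:1]o[cH:9]1`, C1 and C9 are the two carbons next to the ring oxygen, and C7 carries the bromine. In `CS(=O)(=O)[C:5](C)=[CH2:3]`, C3 is the methylene end of the alkene, while C5 carries both the methyl group and the methylsulfonyl group.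

Two bonds form. C1-C3 is a new bond from the furan carbon remote from the bromine to the methylene end. C9-C5 is a new bond from the furan carbon beside C7 to the substituted alkene carbon. Within the furan, C1-C2 drops to a single bond and C7-C9 drops to a single bond, whereas C2-C7 rises to a double bond. In the alkene, C3-C5 drops to a single bond. The product `C[C@:5]1(S(C)(=O)=O)[CH2:3][C@@H:1]2[CH:2]=[C:7](Br)[C@H:9]1O2` is an oxygen-bridged bicycle in which C5 is a quaternary stereocentre and the bromine stands on the remaining double bond. The approach treated is the exo one.

The structures say which bonds change; they are silent on the energy. How high is the barrier of this step, and how much does the number depend on the level at which it is evaluated? What does each level give for the energy of reaction?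

A convention comes first: the level is B3LYP-D3(BJ)/def2-SVP in the gas phase and the energies are given in electronic energy, unless something else is named; a barrier is counted from the separated molecules. All stationary points were optimised at that level, and the other two levels are single points on those structures.

As for the barriers, with the saddle point and the minima on both sides kept as optimised at B3LYP-D3(BJ)/def2-SVP, the barrier in electronic energy above the separated molecules in the gas phase comes to 13.0 kcal/mol at B3LYP-D3(BJ)/def2-SVP, 18.8 kcal/mol at M06-2X/def2-TZVP and 14.5 kcal/mol at PBE0-D3(BJ)/def2-TZVP.

The reaction energies are taken in the same order of levels. The geometry's own level yields a -17.2 kcal/mol reaction energy in electronic energy between the separate, relaxed molecules of the two sides at B3LYP-D3(BJ)/def2-SVP in the gas phase. Next comes a -14.8 kcal/mol reaction energy in electronic energy between the separate, relaxed molecules of the two sides at M06-2X/def2-TZVP//B3LYP-D3(BJ)/def2-SVP in the gas phase. The third value is a -19.5 kcal/mol reaction energy in electronic energy between the separate, relaxed molecules of the two sides at PBE0-D3(BJ)/def2-TZVP//B3LYP-D3(BJ)/def2-SVP in the gas phase.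

There remain the shifts of the barrier against the geometry's own level. Set against B3LYP-D3(BJ)/def2-SVP, M06-2X/def2-TZVP//B3LYP-D3(BJ)/def2-SVP raises the barrier, counted from the separated molecules, by 5.7 kcal/mol, both in electronic energy in the gas phase. Set against B3LYP-D3(BJ)/def2-SVP, PBE0-D3(BJ)/def2-TZVP//B3LYP-D3(BJ)/def2-SVP raises the barrier, counted from the separated molecules, by 1.5 kcal/mol, both in electronic energy in the gas phase.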